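`COc1cccc([C:8](=[CH2:1])[N-:7][N+:4]#[C:2]C)c1`

The bonds to be made and broken run between the labelled atoms C1, C2, N4, N7 and C8 of the reaction `COc1cccc([C:8](=[CH2:1])[N-:7][N+:4]#[C:2]C)c1>>COc1cccc([C:8]2=[N:7][N:4]=[C:2](C)[CH2:1]2)c1`. The step drawn here, read from left to right, is a 1,5-electrocyclisation of an N-vinyl nitrile imine. The reactant `[CH2:1]=[C:8]([N-:7][N+:4]#[C:2]C)c1cccc(OC)c1` holds a reacting chain of five atoms, C1, C8, N7, N4 and C2, with a formal negative charge on N7 and a formal positive charge on N4. C1 is a terminal methylene carbon, joined by a double bond to C8. C8 carries two further substituents: N7 and a phenyl ring with a methoxy group meta to C8. N7 bears no substituent beyond its two chain neighbours, C8 and N4. N4 is linked to C2 by a triple bond, and C2 carries a methyl group. The two ends of the reacting chain are C1 and C2, and these are the atoms that have to meet. The new bond C2-C1 forms between them, and it is the one bond gained in the step; no bond breaks outright. The remaining changes are changes of order. C8-C1 drops to a single bond. N7-C8 rises to a double bond. C2-N4 goes from a triple to a double bond. The product `COc1cccc([C:8]2=[N:7][N:4]=[C:2](C)[CH2:1]2)c1` is a neutral five-membered ring, closed by C2-C1, that holds the two nitrogen atoms side by side. C1 is now a ring methylene carbon between C8 and C2, and the formal charges of the reactant are gone. The geometries come from B3LYP-D3(BJ)/def2-SVP; the barriers, electronic energies in the gas phase, count from the reactant at its lowest located minimum. At B3LYP-D3(BJ)/def2-SVP this step's barrier is 16.6 kcal/mol, at B3LYP-D3(BJ)/def2-TZVP 15.3 kcal/mol: a move by -1.3 kcal/mol. Eight of ten of the 100 steps of its class computed alike show a move between -1.5 kcal/mol and -0.8 kcal/mol, with a median of -1.2 kcal/mol: this step lies inside that span. The barrier at B3LYP-D3(BJ)/def2-SVP with the class's median added came within 0.4 kcal/mol of the barrier at B3LYP-D3(BJ)/def2-TZVP in eight of ten or more of these steps: allow for as much on a next step of the class. For this step too the sum came within the allowance: 15.4 kcal/mol, 0.1 kcal/mol from its barrier at B3LYP-D3(BJ)/def2-TZVP; taken as it is, the barrier at B3LYP-D3(BJ)/def2-SVP misses that at B3LYP-D3(BJ)/def2-TZVP by 1.3 kcal/mol; this step is itself among the 100 steps counted.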